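When you quote "the barrier" for a step like this one, which number do you mean?

Let us start from the drawing, `CCCc1cccc[c:8]1-[c:2]1[n:7][o:1][c:6](=O)[o:5]1>>CCCc1cccc[c:8]1[N:7]=[C:2]=[O:5].O=[C:6]=[O:1]`. The heterocycle is a five-membered ring of two carbons, one nitrogen and two oxygens. C2 carries the aryl ring through C8, and the ring position next to C8 bears a propyl group. C2 is also bonded to N7 and O5. N7 is bonded to O1, and C6 is bonded to O1 and O5 and carries a carbonyl oxygen of its own. As drawn, one new bond forms, C8-N7, and three break: C8-C2, N7-O1 and C6-O5. O5 stays on C2, and O1 leaves with C6 as carbon dioxide.

As drawn, from left to right, this step is a loss of carbon dioxide from a dioxazolone to an isocyanate (the Lossen type).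

From the structures alone, the forecaster reasoned that N7-O1, a weak bond, would be the trigger. The forecaster pictured C6 and O1 leaving as carbon dioxide in one motion with the aryl carbon C8 moving from C2 to N7. The forecaster thought the aryl ring a good migrating group, since its pi system could bridge C2 and N7. The forecaster argued that breaking a nitrogen-oxygen bond and a carbon-carbon bond with only one new sigma bond forming should set the height of the barrier. For the whole step the forecaster expected a release of energy, since the products would be two very stable molecules with two new strong double bonds.

Now to your question: one saddle point can carry several numbers, all of them correct. So each number needs its convention stated.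

What follows is electronic energy at ωB97M-V/def2-TZVP on geometries from B3LYP-D3(BJ)/def2-SVP in the gas phase wherever nothing else is named, with each barrier counted from the reactant at its lowest located minimum. On that footing the calculation gives a 42.7 kcal/mol barrier in electronic energy above the reactant at its lowest located minimum at ωB97M-V/def2-TZVP//B3LYP-D3(BJ)/def2-SVP in the gas phase.

The blind forecast of 34.0 kcal/mol for the barrier in electronic energy above the reactant at its lowest located minimum at ωB97M-V/def2-TZVP//B3LYP-D3(BJ)/def2-SVP in the gas phase lies 8.7 kcal/mol under the calculated value.

Next, keep the same geometries and change the method.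

The barrier in electronic energy above the reactant at its lowest located minimum in the gas phase, always with the saddle point and the minima on both sides as optimised at B3LYP-D3(BJ)/def2-SVP, comes to 39.0 kcal/mol at B3LYP-D3(BJ)/def2-SVP, 35.1 kcal/mol at B3LYP-D3(BJ)/def2-TZVP, 44.9 kcal/mol at M06-2X/6-311+G(d,p), 43.3 kcal/mol at ωB97X-D/def2-TZVP and 42.7 kcal/mol at ωB97M-V/def2-TZVP.

Now take the geometry's own level as the reference point.

Going from B3LYP-D3(BJ)/def2-SVP to B3LYP-D3(BJ)/def2-TZVP//B3LYP-D3(BJ)/def2-SVP, in electronic energy in the gas phase, lowers the barrier, counted from the reactant at its lowest located minimum, by 3.8 kcal/mol.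

In the same way, going from B3LYP-D3(BJ)/def2-SVP to M06-2X/6-311+G(d,p)//B3LYP-D3(BJ)/def2-SVP, in electronic energy in the gas phase, raises the barrier, counted from the reactant at its lowest located minimum, by 5.9 kcal/mol.

Likewise, going from B3LYP-D3(BJ)/def2-SVP to ωB97X-D/def2-TZVP//B3LYP-D3(BJ)/def2-SVP, in electronic energy in the gas phase, raises the barrier, counted from the reactant at its lowest located minimum, by 4.3 kcal/mol.

That leaves the question of where the step leads.

The path shows a reaction energy of -48.6 kcal/mol in electronic energy between the minima at the two ends of the path at B3LYP-D3(BJ)/def2-SVP in the gas phase.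

The path also has a reaction energy of -43.9 kcal/mol in electronic energy between the minima at the two ends of the path at ωB97M-V/def2-TZVP//B3LYP-D3(BJ)/def2-SVP in the gas phase.

The two sides have a reaction energy of -39.0 kcal/mol in electronic energy between the separate, relaxed molecules of the two sides at ωB97M-V/def2-TZVP//B3LYP-D3(BJ)/def2-SVP in the gas phase.

The blind forecast of -48.0 kcal/mol for the reaction energy in electronic energy between the separate, relaxed molecules of the two sides at ωB97M-V/def2-TZVP//B3LYP-D3(BJ)/def2-SVP in the gas phase lies 9.0 kcal/mol under the calculated value.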